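Look in this step for the bond that forms and the bond that breaks: `[Pd+:2](<-[OH:1][B-:4]([c:6]1ccc(cc1)F)(O)O)(<-[P:3](c1ccccc1)(c1ccccc1)c1ccccc1)[c:5]1sc2nc(c(c(c2c1CC)O)-c1ccccc1)O>>[Pd:2](<-[OH:1][B:4](O)O)([c:5]1sc2nc(c(-c3ccccc3)c(c2c1CC)O)O)(<-[P:3](c1ccccc1)(c1ccccc1)c1ccccc1)[c:6]1ccc(cc1)F` Pd2-C6 forms and C6-B4 breaks. The step is an aryl transfer from boron to palladium (a transmetalation). What sits on palladium? Pd2 carries triphenylphosphine through P3, along with the thienopyridine-type aryl at C5 and the boronate hydroxyl O1. And what sits on boron? At the start C6 is bound to B4 and already reaches the fourth site on Pd2, and B4 also carries O1 and its other hydroxyl groups. Where do the numbers come from? Both energies and geometries were computed with OrbMol v2, which is a neural network potential.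

The forecaster saw the aryl at C5, the phosphine and O1 on palladium, with C6 already weakly occupying the site opposite the phosphine, and judged the four-membered ring of Pd2, O1, B4 and C6 preorganised for transfer. The electron-rich boronate was expected to push its aryl onto the electrophilic metal while B4 relaxed towards a neutral trigonal boric acid still held through O1. With the ipso contact already present, the forecaster looked for a modest barrier, its main cost being the stretch of the bond between C6 and B4 inside a strained ring. The step was judged clearly downhill, as it removed the charge separation between cationic palladium and anionic boron and replaced a weak contact with a strong bond from palladium to the aryl, though the lost bond from boron to carbon and the weakened donor at O1 gave some of that back. The saddle point was placed early to central, with the forming bond only slightly stretched beyond its final value and the breaking bond moderately extended.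

Now for the calculation. Only this step of the coupling was computed, starting from the bound boronate. Which level stands behind its numbers? The potential was trained to match ωB97M-V/def2-TZVPD. How far has the aryl travelled at the transition state? Pd2-C6 stands at 2.15 Å in the transition structure, against 2.30 Å at the start and 2.04 Å at the end. For the forming bond at the transition state the guess came to 2.20 Å, 0.05 Å too long. And the bond to boron? C6-B4 goes from 1.66 Å at the start to 1.99 Å at the saddle. The forecast of 1.85 Å for the breaking bond at the saddle point proved 0.14 Å too short. How are the groups arranged around palladium? At the transition state C6 stands opposite P3, and O1 opposite C5. What happens at boron? At the start the total of the angles between the oxygens at B4 is 329°, at the transition state 342°, at the end 360°.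

What about the energies? Barriers start from the starting minimum, in gas-phase electronic energy. The path runs through a climb of 11.9 kcal/mol to the saddle point. The barrier comes from one initial conformer. The guess of 10.0 kcal/mol for the barrier lay 1.9 kcal/mol too low. The step ends 7.7 kcal/mol below its start, and from there you face a return barrier of 19.6 kcal/mol. For end minus start the forecast stood at -20.0 kcal/mol, 12.3 kcal/mol too low.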